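Start with what the drawing puts on and next to the reacting atoms: `FC(F)(F)[C:2]#[CH:5].c1ccc2c(c1)O[B:1]([Br:6])O2>>FC(F)(F)/[C:2](=[CH:5]/[Br:6])[B:1]1Oc2ccccc2O1`. You have two molecules here, so take them in turn. In the alkyne, a triple bond joins C2 and C5; C2 carries the trifluoromethyl group, three fluorine atoms on one carbon, and C5 carries a single hydrogen. In the other molecule, B1 has three neighbours: Br6 and two oxygen atoms. Those oxygens belong to a five-membered ring that holds the boron, and that ring shares an edge with a benzene ring. The step drawn here, read from left to right, is a haloboration of an alkyne, boron and the halogen adding to one side over four centres. Which are the four centres? C2 and C5 from the alkyne, B1 and Br6 from the other molecule. What must change, then? Two bonds form, C2-B1 and C5-Br6, and one breaks, B1-Br6. C2-C5, a triple bond on the left of the arrow, is a double bond on the right. What is new in the product? C2 now bears B1 along with the trifluoromethyl group, C5 bears Br6 along with its hydrogen, and B1 has C2 as its neighbour in the place of Br6. In the steps of this class two molecules meet at the saddle point; either barrier is a height above the separated molecules; energies, harmonic frequencies and geometries are from B3LYP-D3(BJ)/def2-SVP, each gas ideal, 1 atm, 298.15 K. A free energy of activation holds more than the electronic barrier: the changes in zero-point energy and thermal enthalpy, and the entropy change times minus the temperature. On this step a correction of +11.3 kcal/mol links the electronic barrier, 22.7 kcal/mol, to the barrier in free energy, 34.0 kcal/mol. The entropy term alone comes to +11.7 kcal/mol: at the saddle point two molecules move as one unit, and free motion has turned into vibration. In the 87 steps counted for this class the median correction is +12.6 kcal/mol, four in five from +11.2 kcal/mol to +13.9 kcal/mol; this step's correction lies inside that range. The class's lesson for a further step: electronic barrier plus 12.6 kcal/mol for the barrier in free energy; a margin of 1.4 kcal/mol covered at least four in five counted steps. Here: 22.7 kcal/mol plus 12.6 kcal/mol makes 35.3 kcal/mol, against 34.0 kcal/mol computed: 1.3 kcal/mol apart, inside the margin. With the geometries unchanged, a better level, ωB97M-V/def2-TZVP, gives this step an electronic barrier of 30.7 kcal/mol.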